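The bonds to be made and broken are read off the labelled reaction `COC(=O)C[N+:6](=[CH2:7])[O-:9].C/[CH:2]=[CH:8]/C=O>>COC(=O)C[N:6]1[CH2:7][C@H:2](C)[C@@H:8](C=O)[O:9]1`. As drawn, from left to right, this step is a 1,3-dipolar cycloaddition of a nitrone to an alkene. Two bonds form, C7-C2 and O9-C8, and neither partner loses a bond outright. The nitrone `COC(=O)C[N+:6](=[CH2:7])[O-:9]` carries its reacting atoms in a chain of three: C7 is a methylene end with two hydrogens, double-bonded to N6, and N6 holds a single bond to O9. N6 bears the formal positive charge and O9 the formal negative charge. The third substituent on N6 is a methylene group that links it to a methyl ester. The alkene `C/[CH:2]=[CH:8]/C=O` has its reacting atoms in the double bond C2-C8. C2 bears a methyl group and one hydrogen; C8 bears a formyl group and one hydrogen, and the two substituents stand trans across the double bond as drawn. C7 is the atom that meets C2, the methyl-bearing carbon, and O9 meets C8, the formyl-bearing carbon. C7-N6 drops to a single bond, and C2-C8 drops to a single bond. N6-O9 is drawn as a single bond on both sides of the arrow. The saddle point of this step is endo, with the formyl group s-cis to the C2-C8 double bond, and there the reacting atoms form a ring of five atoms. The product `COC(=O)C[N:6]1[CH2:7][C@H:2](C)[C@@H:8](C=O)[O:9]1` is a neutral five-membered ring of N6, C7, C2, C8 and O9; N6 keeps the ester side chain, and C2 and C8 are now stereocentres, with the methyl group on C2 and the formyl group on C8. On geometries from B3LYP-D3(BJ)/def2-SVP throughout: electronic energies in the gas phase, with barriers from the complex of the two partners. Counted from the separated molecules this step's barrier at B3LYP-D3(BJ)/def2-SVP is negative, -1.7 kcal/mol: the two first bind to a complex 11.5 kcal/mol below them, and the saddle point still lies below where they started; so the barriers here count from that complex. The depth of the complex is no sharp number here: in a double-zeta basis close partners borrow each other's basis functions, and that lowers both the complex and the transition state by a few kcal/mol against the separated molecules. The barrier of this step: 9.8 kcal/mol at B3LYP-D3(BJ)/def2-SVP; 12.7 kcal/mol at B3LYP-D3(BJ)/def2-TZVP; the move, +2.9 kcal/mol. Its class, 386 steps computed alike, has a median of +2.5 kcal/mol for that change, with eight of ten from +1.7 kcal/mol to +3.1 kcal/mol: this step lies inside that span. In eight of ten or more of these steps the class's median, added to the barrier at B3LYP-D3(BJ)/def2-SVP, gave the barrier at B3LYP-D3(BJ)/def2-TZVP to within 0.8 kcal/mol: on a next step of the class computed alike allow for that much. For this step the sum is 12.3 kcal/mol and the barrier at B3LYP-D3(BJ)/def2-TZVP 12.7 kcal/mol: 0.4 kcal/mol apart, within the allowance; taken as it is, the barrier at B3LYP-D3(BJ)/def2-SVP misses that at B3LYP-D3(BJ)/def2-TZVP by 2.9 kcal/mol; this step is one of the 386 steps counted.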